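On seeing `c12occ(-c3ccc(cc3)OC)c(c1ccc(OC)[c:8]2[O-:7])=O.[CH3:5][Cl:4]>>c1c([c:8]([O:7][CH3:5])c2occ(-c3ccc(cc3)OC)c(=O)c2c1)OC.[Cl-:4]`, the forecaster thought that the methyl carbon C5 would be open to attack by O7 from the back side. The drawing shows a halide displacement at carbon by an aryloxide. As drawn, the substrate carries its negative charge on O7, which is bonded to the ring carbon C8, and the chloromethane brings C5 and Cl4. O7-C5 forms and C5-Cl4 breaks, so the methyl group ends up on O7 and chloride stands alone.

The forecaster reasoned that this oxygen anion would be no hard, localised nucleophile. It thought that the charge would spread into the benzene ring and that the ring system around it would stabilise it further. The forecaster judged the neighbouring methoxy group to be a small effect on that anion. It concluded that the anion would be a weaker nucleophile than an aryloxide on a plain ring. The forecaster assumed that chloride would be poorly stabilised as a product and that the step would be near thermoneutral or moderately exothermic. It inferred that the electronic part of the barrier would be large and that the loss of soft modes would add a little in free energy. The forecaster reasoned that a weak nucleophile would give a fairly central transition state. It expected C5-Cl4 to be stretched well beyond its normal length and O7-C5 to be far longer than a finished ether bond.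

Now for the numbers. Before any energy is quoted, note that barriers start from the complex of the two partners, in gas-phase free energy (low modes treated after Grimme, 298 K, 1 atm), save where noted. Both energies and geometries were obtained with a neural network potential, OrbMol v2.

How high is the step? For this displacement the calculation returns a barrier of 17.9 kcal/mol. The blind guess of 21.0 kcal/mol for the barrier ended up 3.1 kcal/mol too high. The barrier belongs to a single initial conformer.

What does the transition state look like? GFN2-xTB yielded charges and Wiberg bond orders. Between the two reacting molecules, the substrate has given up charge at the saddle point, and the chloromethane has taken up charge at the transition state. Across the three reacting atoms, the computed structure has an angle O7-C5-Cl4 of 178° at the saddle point.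

How long is the new bond? The ether in the product has an O7-C5 separation of 1.45 Å in the path's last minimum. The saddle point has O7-C5 measuring 1.99 Å at the saddle point. On this forming bond, the guess of 1.93 Å for O7-C5 proved 0.06 Å too short. Around O7 the same structure shows a bond order of 0.37 for O7-C5 and a bond order of 1.32 for C8-O7.

That leaves the chlorine side of the picture. The saddle point carries a bond order of 0.50 for C5-Cl4. The reactant has C5-Cl4 of length 1.81 Å in the path's first minimum, and the saddle point has C5-Cl4 of length 2.26 Å at the saddle. For the breaking bond, the guess of 2.25 Å for C5-Cl4 turned out 0.01 Å too short. The potential imitates ωB97M-V in def2-TZVPD.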